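I start with the drawing: `FC(F)[CH2:7][OH:1].N#Cc1cccc([CH:6]=[O:9])c1>>FC(F)[CH:7]=[O:1].N#Cc1cccc([CH2:6][OH:9])c1`. C7 carries O1, H7 and a difluoromethyl group. O1 carries H1. C6 is the carbonyl carbon, bonded to O9 and to a benzene ring, and a cyano group stands meta to it on that ring. I commit to the bond changes now. H7-C7 and O1-H1 break. H7-C6 and H1-O9 form. C7-O1 rises to a double bond, and C6-O9 drops to a single bond.

As drawn, from left to right, this step is an uncatalysed transfer of two hydrogens from an alcohol to a carbonyl group.

What should this cost? I have no number yet, so I start from the forecaster's reasoning. The forecaster reasoned that no metal holds the two oxygens together. It reasoned that both hydrogens move at once in one tight ring. The forecaster argued that the two fluorines make H7 a poorer hydride. It thought that they also destabilize the new carbonyl at C7. It expected the cyano group to ease hydride addition at C6 slightly. It expected the lost conjugation between ring and carbonyl to weigh against that reduction. The forecaster concluded that the step as drawn should cost energy. It expected a barrier above the reaction energy, with the cost of the cyclic transition state on top.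

Now I turn to the calculation. Unless the sentence names something else, read every energy as electronic energy at ωB97M-V/def2-TZVP on geometries from B3LYP-D3(BJ)/def2-SVP in the gas phase and every barrier as measured from the separated molecules. The calculation gives a barrier that comes to 34.3 kcal/mol in electronic energy above the separated molecules at ωB97M-V/def2-TZVP//B3LYP-D3(BJ)/def2-SVP in the gas phase. The blind forecast of 48.0 kcal/mol for the barrier in electronic energy above the separated molecules at ωB97M-V/def2-TZVP//B3LYP-D3(BJ)/def2-SVP in the gas phase came out 13.7 kcal/mol too high.

Next I ask where the count starts. The complex of the two partners is a zero of its own, and from it I read a barrier that comes to 39.3 kcal/mol in electronic energy above the complex of the two partners at ωB97M-V/def2-TZVP//B3LYP-D3(BJ)/def2-SVP in the gas phase. Counted from the complex of the two partners the barrier in electronic energy at B3LYP-D3(BJ)/def2-SVP in the gas phase is 9.6 kcal/mol higher than counted from the separated molecules. One caution: in a basis of this size each partner borrows the other's basis functions once the two are close, which lowers the complex and the transition state by a few kcal/mol against the separated molecules (basis-set superposition).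

I leave the zero there and turn to the method. I keep every geometry and change only the energy evaluation. With the saddle point and the minima on both sides kept as optimised at B3LYP-D3(BJ)/def2-SVP, the barrier in electronic energy above the separated molecules in the gas phase comes to 25.6 kcal/mol at B3LYP-D3(BJ)/def2-SVP, 33.8 kcal/mol at B3LYP/6-31G(d), 30.3 kcal/mol at B3LYP-D3(BJ)/def2-TZVP, 29.4 kcal/mol at ωB97X-D/def2-SVP and 34.3 kcal/mol at ωB97M-V/def2-TZVP. I take the shifts one at a time. Set against B3LYP-D3(BJ)/def2-SVP, B3LYP/6-31G(d)//B3LYP-D3(BJ)/def2-SVP raises the barrier, counted from the separated molecules, by 8.2 kcal/mol; both barriers are in electronic energy in the gas phase. Next, set against B3LYP-D3(BJ)/def2-SVP, B3LYP-D3(BJ)/def2-TZVP//B3LYP-D3(BJ)/def2-SVP raises the barrier, counted from the separated molecules, by 4.7 kcal/mol; both barriers are in electronic energy in the gas phase. Then, set against B3LYP-D3(BJ)/def2-SVP, ωB97X-D/def2-SVP//B3LYP-D3(BJ)/def2-SVP raises the barrier, counted from the separated molecules, by 3.8 kcal/mol; both barriers are in electronic energy in the gas phase.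

The last thing I vary is the surrounding medium. At B3LYP-D3(BJ)/def2-SVP, in electronic energy, a conductor-like polarizable continuum model of acetonitrile in place of the gas phase raises the barrier, counted from the separated molecules, by 1.7 kcal/mol. With the other acetonitrile model, at B3LYP-D3(BJ)/def2-SVP, in electronic energy, the SMD (solvation model based on density) continuum model of acetonitrile in place of the gas phase moves the barrier, counted from the separated molecules, by 0.6 kcal/mol: the two values count as about the same. For toluene, at B3LYP-D3(BJ)/def2-SVP, in electronic energy, the SMD (solvation model based on density) continuum model of toluene in place of the gas phase moves the barrier, counted from the separated molecules, by 0.6 kcal/mol: the two values count as about the same.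

That leaves the question of where the step leads. I find a reaction energy that comes to 10.0 kcal/mol in electronic energy between the separate, relaxed molecules of the two sides at ωB97M-V/def2-TZVP//B3LYP-D3(BJ)/def2-SVP in the gas phase. The blind forecast of 8.0 kcal/mol for the reaction energy in electronic energy between the separate, relaxed molecules of the two sides at ωB97M-V/def2-TZVP//B3LYP-D3(BJ)/def2-SVP in the gas phase came out 2.0 kcal/mol too low, which counts as a hit. The path shows a reaction energy that comes to 8.9 kcal/mol in electronic energy between the minima at the two ends of the path at ωB97M-V/def2-TZVP//B3LYP-D3(BJ)/def2-SVP in the gas phase. The path also shows a reaction energy that comes to 10.2 kcal/mol in electronic energy between the minima at the two ends of the path at B3LYP-D3(BJ)/def2-SVP in the gas phase.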